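The step under consideration is `CCC[C:4]1([S@:8](C)=[O:2])CCC[CH2:9]1>>CCC[C:4]1=[CH:9]CCC1.C[S:8][OH:2]`. The forecaster thought of a single cyclic movement with no intermediate on the way. It reasoned that O2 would reach over to H9 on C9 as C4-S8 stretched.

The drawing supplies the parts of that movement. C4 carries the propyl group, the sulfur S8 and two bonds of a five-membered ring. C9 is its neighbour in that ring and holds H9, and S8 bears a methyl group and O2. H9-O2 forms, H9-C9 breaks and C4-S8 breaks, while C9-C4 rises to a double bond in the ring alkene and S8-O2 drops to a single bond.

The forecaster reasoned that positive character developing at C4 would be well stabilised by three alkyl substituents. It expected the trisubstituted ring alkene to be a comfortable product. The forecaster thought that the ring would bring H9 syn to the sulfur substituent at small cost. The sulfinyl oxygen should act as a fairly good internal base. The small methyl group on sulfur should add no hindrance. From these points the forecaster expected a barrier on the low side. It expected the breaking of C4-S8 to be advanced because a tertiary carbon should tolerate charge buildup. The hydrogen transfer was expected to sit near its midpoint. The forecaster concluded that bond breaking and bond making would be balanced, with the transition state central between reactant and product.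

As drawn, from left to right, this step is a sulfoxide syn elimination.

The calculation locates a saddle point with a single imaginary frequency of 875i cm-1. Of the stretching of the three forming and breaking bonds in the imaginary mode, H9-O2 makes up 55%; of the stretching of the three forming and breaking bonds in the imaginary mode, H9-C9 makes up 45%. Of the stretching of the three forming and breaking bonds in the imaginary mode, C4-S8 makes up 1%.

The geometry comes next, beginning at the sulfur. Along C4-S8 the path runs from a C4-S8 distance of 1.89 Å at the reactant end of the path to a C4-S8 distance of 2.54 Å at the transition state. The forecast of 2.35 Å for C4-S8 came out 0.19 Å too short.

At the migrating hydrogen, the path starts from an H9-C9 distance of 1.10 Å at the reactant end of the path and reaches an H9-C9 distance of 1.30 Å at the transition state. On the oxygen side, the path ends with an H9-O2 distance of 0.98 Å at the product end of the path, and the saddle point has an H9-O2 distance of 1.32 Å at the transition state. The forecast of 1.35 Å for H9-O2 came out 0.03 Å too long, which counts as a hit. The four atoms around the new ring alkene are arranged with an angle H9-C9-C4-S8 of -3° at the transition state.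

Electronic structure is the next question. The bond orders are of Wiberg's kind, in the IAO basis and the charges are IAO charges, at B3LYP-D3(BJ)/def2-SVP. The saddle point carries H9-O2 with a bond order of 0.37 at the transition state, H9-C9 with a bond order of 0.51 and C4-S8 with a bond order of 0.34. Alongside these stands C9-C4 with a bond order of 1.31.

Sulfur and oxygen begin with 1.01 e on S8 at the reactant end of the path and -0.89 e on O2. At the saddle point they carry 0.57 e on S8 at the transition state and -0.71 e on O2.

How far has each bond come? H9-O2 stands at 46% of its change in bond order, and H9-C9 stands at 48% of its change in bond order. C4-S8 stands at 58% of its change in bond order. At the transition state, H9-C9 and H9-O2 are about equally far along. On average the three forming and breaking bonds stand at 50% of their change in bond order at the transition state, with a synchronicity of 0.92 at the transition state. The blind forecast that the transition state would be central holds: the saddle point is central.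

Energies remain. The setting, unless another is named: electronic energy, ωB97X-D/def2-TZVP//B3LYP-D3(BJ)/def2-SVP, the gas phase, with a barrier measured from the reactant at its lowest located minimum. The overall change comes to a reaction energy of 15.4 kcal/mol between the separate, relaxed molecules of the two sides, in electronic energy at ωB97X-D/def2-TZVP//B3LYP-D3(BJ)/def2-SVP in the gas phase. The climb to the saddle point comes out as a barrier of 32.7 kcal/mol above the reactant at its lowest located minimum, in electronic energy at ωB97X-D/def2-TZVP//B3LYP-D3(BJ)/def2-SVP in the gas phase. The blind forecast of 27.0 kcal/mol for the barrier in electronic energy above the reactant at its lowest located minimum at ωB97X-D/def2-TZVP//B3LYP-D3(BJ)/def2-SVP in the gas phase came out 5.7 kcal/mol too low.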